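Look at what sits at the reacting atoms in this drawing: `CC(C)(c1ccc(Cl)cc1)[C:5]#[CH:7].C[S:3][OH:4]>>CC(C)(c1ccc(Cl)cc1)/[CH:5]=[CH:7]/[S@:3](C)=[O:4]`.

As drawn, from left to right, this step is a syn addition of a sulfenic acid to an alkyne over five centres, giving the vinyl sulfoxide.

What do you have on the left? One molecule is `[CH:7]#[C:5]C(C)(C)c1ccc(Cl)cc1`, a terminal alkyne. Its C7 end carries a hydrogen of its own, and C5 is joined to a quaternary carbon that bears two methyl groups and a para-chlorophenyl ring. The other molecule is `C[S:3][OH:4]`, methanesulfenic acid, whose sulfur S3 carries a methyl group and whose oxygen O4 carries H4.

And on the right? There you have a single molecule, `C[S@](=O)/C=C/C(C)(C)c1ccc(Cl)cc1`, which holds every atom of both reactants.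

Which bonds are new? Two: C7-S3 forms at the alkyne end that carries hydrogen, and C5-H4 forms at the carbon beside the quaternary centre. Which bond is gone? O4-H4 breaks, leaving O4 attached to sulfur alone. C5-C7 is drawn as a triple bond in the alkyne and as a double bond in the product. The sulfur-oxygen link is drawn single in the acid and double in the product, and that sulfur is drawn as a stereocentre. Across the new double bond, S3 on C7 and the quaternary carbon on C5 are drawn trans to each other.

In this class two molecules become one; for both reaction energies the reactant side's energy is taken off the product side's: a difference between the separate, relaxed molecules of the two sides; geometries, harmonic frequencies and energies are all computed at B3LYP-D3(BJ)/def2-SVP in the gas phase; each species counts as an ideal gas at 1 atm, 298.15 K. The correction of this step is +15.6 kcal/mol: its reaction energy is -26.3 kcal/mol in electronic energy and -10.7 kcal/mol in free energy. The entropy term alone comes to +13.4 kcal/mol: the product is one molecule where two moved and turned freely, and that motion is now vibration; zero-point energy and thermal enthalpy make up the other +2.2 kcal/mol of the correction. Across all classes, over 22,021 computed steps in which two molecules become one (none larger than 28 non-hydrogen atoms), the corrections centre on a median of +18.1 kcal/mol, with four in five between +16.1 kcal/mol and +19.7 kcal/mol; without a class to go by, the estimate is the electronic reaction energy plus 18.1 kcal/mol, give or take 2.0 kcal/mol. The margin is too narrow for some kinds of joining, though, whose correction is only about 15 kcal/mol. Within the class, over 289 counted steps, the correction has its median at +15.2 kcal/mol; +14.0 kcal/mol to +16.5 kcal/mol holds four of five; the step told here stands inside that range. The reaction energy in free energy of a further step of this class is estimated by its electronic reaction energy plus 15.2 kcal/mol, the margin being 1.3 kcal/mol (how far that range reaches from its median); a margin here is on the correction alone, not on the reaction energy's own accuracy. Worked on this step, the rule by the count of molecules gives -8.2 kcal/mol; computed: -10.7 kcal/mol; 2.5 kcal/mol apart, outside the count's margin of 2.0 kcal/mol. With the class's median instead, -26.3 kcal/mol plus 15.2 kcal/mol makes -11.1 kcal/mol, 0.4 kcal/mol away from the computed -10.7 kcal/mol, inside the class's margin of 1.3 kcal/mol; here the class's rule comes nearer.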